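How high is the barrier of this one step? As someone who makes molecules, I look at the drawing before any number: `Fc1ccccc1Cc1[c:4]([O-:7])n2c(c(cn2)C(NCc2ccc(cc2)F)=O)nc1C.[CH3:6][Br:1]>>c1cc(ccc1CNC(c1c2nc(c([c:4]([O:7][CH3:6])n2nc1)Cc1c(cccc1)F)C)=O)F.[Br-:1]`

As drawn, the step is a halide displacement at carbon by an aryloxide.

On the left, the substrate carries its negative charge on O7, and O7 is bonded to C4. C4 is a ring carbon, bonded to a ring nitrogen and to the ring carbon that carries a benzyl group with fluorine on its phenyl ring. The bromomethane brings C6, a methyl carbon with three hydrogens and Br1 on it. On the right, O7 is neutral and bonded to both C4 and C6, and the bromine stands alone as bromide. One bond forms, O7-C6, and one breaks, C6-Br1.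

Here, Wiberg bond orders and charges come from GFN2-xTB. What do the two changing bonds look like at the saddle point, and how much bond does each have there? What about C4-O7, drawn single on both sides? And which partner gives up electrons?

The reactant has C6-Br1 at 1.96 Å at the reactant end of the path. The transition state has lengths of 1.84 Å for O7-C6 and 2.57 Å for C6-Br1 at the saddle. Its bond orders are O7-C6 with a bond order of 0.46 and C6-Br1 with a bond order of 0.41. The same structure gives C4-O7 with a bond order of 1.34. The product has an O7-C6 length of 1.45 Å at the product end of the path.

Now the charge. The substrate has given up charge at the saddle point, and the bromomethane has taken up charge at the saddle point.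

That leaves the energy, the thing I asked about in the first place.

The structures and energies were taken from OrbMol v2 (a neural network potential). For the figures that come next, numbers mean gas-phase free energy (298 K and 1 atm, Grimme's treatment of low modes), counted from the separate molecules, if nothing else is said. For this step the calculation finds a 27.8 kcal/mol barrier. And how do the two sides of the drawing compare? The step comes with a reaction energy of 24.7 kcal/mol between the separated, relaxed molecules of both sides. The path began from one initial conformer. The potential imitates ωB97M-V/def2-TZVPD.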